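`CO[c:7]1[cH:8][cH:1]oc(=O)[cH:2]1.CO[C:3]#[C:4]C>>CO[C:7]1=[CH:8][C@@H:1]2OC(=O)[C@H:2]1[C:4](C)=[C:3]2OC`

`O=c1o[cH:1][cH:8][c:7](C(F)(F)F)[cH:2]1.CO[C:3]#[C:4]C>>CO[C:3]1=[C:4](C)[C@@H:2]2C(=O)O[C@H:1]1[CH:8]=[C:7]2C(F)(F)F`

The pair shown is made of two reactions of a single class: from left to right as drawn, a Diels-Alder reaction of a 2-pyrone with an alkyne each time.

Both reactions start from the same alkyne, with a methoxy group on C3 and a methyl group on C4, and both use the same labels on the pyrone ring: C1 is the ring carbon bound to the ring oxygen, C2 is the ring carbon bound to the carbonyl carbon, C8 links C1 to C7, and C7 is bound to C2. On the left-hand side of the methoxy member, the pyrone carries a methoxy group on C7; on the left-hand side of the trifluoromethyl member, it carries a trifluoromethyl group on that atom. Each right-hand side is a single bicyclic molecule. Two bonds form in each reaction, C2-C4 and C1-C3, and no bond breaks. C4-C3, a triple bond on the left-hand side, is a double bond on the right-hand side. In the former pyrone ring, C2-C7 and C8-C1 are single bonds on the right-hand side, and C7-C8 is a double bond. C1 and C2 are now bridgeheads joined by three bridges: C8 and C7; C3 and C4; the ring oxygen and the carbonyl carbon. The group that differs stands on C7 on both sides: on an atom whose bonds to C2 and C8 differ between the sides, and next to C2, which carries the new bond to C4. C8 lies between C7 and C1, the end of the other new bond.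

Reaction energies are ranked with their signs, the more negative being the lower, and not ranked at 1.0 kcal/mol or less apart; reactants and products keep the structures optimised at B3LYP-D3(BJ)/def2-SVP, at whichever level their energy is computed; what is compared throughout is the electronic reaction energy in the gas phase; one definition serves both members: right-hand side less left-hand side, taken between the separate, relaxed molecules of the two sides.

The methoxy member has a reaction energy of -30.7 kcal/mol at B3LYP/def2-SVP, the trifluoromethyl member one of -35.4 kcal/mol; the difference comes to 4.7 kcal/mol, and the lower value belongs to the trifluoromethyl member.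

The methoxy member's reaction energy at B3LYP-D3(BJ)/def2-SVP amounts to -39.8 kcal/mol, the trifluoromethyl member's to -45.0 kcal/mol; the difference comes to 5.2 kcal/mol, and the lower value belongs to the trifluoromethyl member.

Run the trifluoromethyl member's reaction forwards and the methoxy member's backwards, on paper: the energy of that exchange is the trifluoromethyl member's reaction energy less the methoxy member's.

On going from B3LYP/def2-SVP to B3LYP-D3(BJ)/def2-SVP the reaction energy of the methoxy member shifts by -9.1 kcal/mol, the one of the trifluoromethyl member by -9.6 kcal/mol; that takes the difference from -4.7 kcal/mol to -5.2 kcal/mol: a change of 0.5 kcal/mol.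

The count for this class covers 533 pairs built from 315 reactions: the median sizes are 8.9 kcal/mol for the shift of a reaction energy and 1.1 kcal/mol for the change of a difference; in eight pairs out of ten the change stays at 2.3 kcal/mol or less; ranking is possible at B3LYP/def2-SVP for 419 pairs: at B3LYP-D3(BJ)/def2-SVP the ranking comes out the same in 364, opposite in 4, too close to call in 51; this pair is part of that count.

For a pair of the class that was not counted, estimate the difference at B3LYP-D3(BJ)/def2-SVP by the one at B3LYP/def2-SVP; eight times out of ten the two lie within 2.3 kcal/mol; in 364 of the 419 ranked pairs the lower member stays the same; for a single reaction energy the median shift is 8.9 kcal/mol, two times the difference's 1.1 kcal/mol or more; the 2.3 kcal/mol reflects how the differences scatter, not how accurate either level is.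

The rule, applied to this pair, misses by 0.5 kcal/mol, within the 2.3 kcal/mol allowed; the ranking is the same both times: the trifluoromethyl member lies lower at B3LYP/def2-SVP and at B3LYP-D3(BJ)/def2-SVP.

How often such an estimate holds was counted on some computed cases of the class; for further cases it may hold less often.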